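`C[C:2]1=[CH:5][C@@H:3]2[C:4](=O)[O:1][C@H:9]1[CH:8]=[C:11]2c1ncco1>>C[c:2]1[cH:5][cH:3][c:11](-c2ncco2)[cH:8][cH:9]1.O=[C:4]=[O:1]`

`C[C:2]1=[CH:5][C@H:3]2[C:4](=O)[O:1][C@@H:9]1[CH:8]=[C:11]2C(F)(F)F>>C[c:2]1[cH:5][cH:3][c:11](C(F)(F)F)[cH:8][cH:9]1.O=[C:4]=[O:1]`

One class holds both reactions shown: taken from left to right as drawn, either one is a retro-Diels-Alder loss of carbon dioxide from the bicyclic adduct of a 2-pyrone and an alkyne.

The bicyclic skeleton is common to both reactions, and so is every bond that changes in it. In the oxazol-2-yl member and the trifluoromethyl member alike, the left-hand side is one molecule: the bridgeheads C3 and C9 are joined by three bridges, namely the lactone link through C4 and O1 and the two-carbon links C5-C2 and C11-C8, each of these two drawn as a double bond. The right-hand side is two molecules: carbon dioxide, built from C4, O1 and the carbonyl oxygen on C4, and a benzene ring made up of C2, C5, C3, C11, C8 and C9. Two bonds break, C3-C4 and C9-O1, and no pair of atoms that is apart on the left-hand side is bonded on the right-hand side. C3-C5, C3-C11, C2-C9 and C9-C8, single bonds on the left-hand side, gain double-bond character in the benzene ring; C5-C2 and C11-C8 give up double-bond character there; O1-C4 rises to a double bond. The one group that is changed stands on C11: an oxazol-2-yl ring in the oxazol-2-yl member, a trifluoromethyl group in the trifluoromethyl member. On the left-hand side, C11 is an end of C11-C8 and of C3-C11, and it stands next to C3, the bridgehead at which C3-C4 breaks. On the right-hand side, the group stands on the ring carbon C11, opposite the methyl-bearing C2.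

One definition serves both members: right-hand side less left-hand side, taken between the separate, relaxed molecules of the two sides; a difference of 1.0 kcal/mol or less is too close to call; above that, the lower reaction energy is the more negative or less positive one; what is compared throughout is the reaction energy at B3LYP-D3(BJ)/def2-SVP in the gas phase; the structures of reactants and products were optimised once, at B3LYP-D3(BJ)/def2-SVP, and their harmonic frequencies come from that level too; each free energy is that of ideal gases at 1 atm and 298.15 K; where one molecule becomes two, vibration is traded for the free motion of a further molecule, and the entropy so gained puts the reaction energy in free energy below the electronic one.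

Taken in electronic energy, the reaction energy is -45.9 kcal/mol in the oxazol-2-yl member's case and -47.0 kcal/mol in the trifluoromethyl member's; the difference comes to 1.1 kcal/mol, and the lower value belongs to the trifluoromethyl member.

In free energy, -60.6 kcal/mol is computed as the reaction energy of the oxazol-2-yl member, -62.2 kcal/mol as that of the trifluoromethyl member: a difference of 1.6 kcal/mol, and the trifluoromethyl member lies lower.

On paper, the trifluoromethyl member's reaction forwards and the oxazol-2-yl member's backwards add up to an exchange, whose energy is the trifluoromethyl member's reaction energy less the oxazol-2-yl member's.

The shifts from electronic energy to free energy are -14.7 kcal/mol (the oxazol-2-yl member) and -15.2 kcal/mol (the trifluoromethyl member); the difference was -1.1 kcal/mol and becomes -1.6 kcal/mol: a change of 0.5 kcal/mol.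

For this class the count runs over 326 pairs, which draw on 245 reactions: one reaction energy shifts by 13.4 kcal/mol and a pair's difference by 0.4 kcal/mol (median sizes); in eight pairs out of ten the difference changes by 0.8 kcal/mol at most; ranking is possible in electronic energy for 247 pairs: in free energy the ranking comes out the same in 213, opposite in none, too close to call in 34; that count includes this pair.

If the pair is a new one of this class, no correction is applied: the difference in electronic energy is taken over in free energy, and eight times out of ten that misses by 0.8 kcal/mol or less; the ranking is kept in 213 of 247 ranked pairs; the 0.4 kcal/mol of a difference compares with 13.4 kcal/mol for a reaction energy on its own: at least double; the counts compare one setting with the other and give no verdict on the harmonic treatment.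

This pair: a change of 0.5 kcal/mol in the difference, within the 0.8 kcal/mol that covers eight pairs in ten; and the trifluoromethyl member keeps the lower reaction energy from electronic energy to free energy.

How often such an estimate holds was counted on some computed cases of the class; for further cases it may hold less often.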